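In `C(N(C[CH:2]=[CH2:1])c1c(F)cc(C)c([c:3]1)NC(c1c2c(ccc1)c(N)ncn2)=O)(=O)NCCC(C)(C)C>>CC(C)(CCNC(N1c2[c:3](c(NC(=O)c3cccc4c(N)ncnc43)c(C)cc2F)[CH2:1][CH:2]C1)=O)C`, C3 is a ring carbon with no substituent and is the radical centre of the reactant. One neighbour of C3 bears the urea nitrogen, which also carries the allyl group, and the other neighbour bears the amide nitrogen. In the allyl group, C1 is the terminal methylene and C2 is the inner carbon. A fluorine stands next to the carbon bearing the urea nitrogen, and a methyl group stands next to the carbon bearing the amide nitrogen. The step is a closure of a six-membered ring by an aryl radical on an allyl group. The bond C1-C3 forms, C1-C2 turns into a single bond, and the product carries its radical on C2.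

The forecaster judged aryl radicals to be very reactive. It expected the new carbon-carbon sigma bond to make the step strongly exothermic, so the transition state should be early. The forecaster thought the tether would have to bend for C1 to reach the in-plane radical orbital, and it reasoned that this bending would add to the barrier. Freezing the allyl rotors should add a further free-energy cost. With an early transition state, the forming C1-C3 bond should be long there.

The source of the energies and geometries is the neural network potential OrbMol v2. Throughout, the zero is the reactant-side minimum, with gas-phase free energy (low modes after Grimme, at 298 K and 1 atm). The alkene of the reactant has C1-C2 measuring 1.32 Å at the path's start. The saddle point shows C1-C3 measuring 2.38 Å at the transition state, beside a C1-C2 length of 1.34 Å at the saddle point. For the forming bond, the forecast of 2.30 Å for C1-C3 proved 0.08 Å too short. Next come C1-C3 measuring 1.51 Å at the path's product end and C1-C2 measuring 1.49 Å at the end of the path.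

How high is the step? The calculation puts it at a barrier of 8.7 kcal/mol. The blind guess of 9.0 kcal/mol for the barrier turned out 0.3 kcal/mol too high. For the whole step, the calculation shows a -33.5 kcal/mol reaction energy from the first minimum to the last. The path started from a single starting conformer. The potential mimics ωB97M-V/def2-TZVPD.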